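`CCC/[CH:4]=[CH:1]/[O:7][CH2:6][C:5]#[CH:9]`

Start with what you can read off the drawing. C4 carries the propyl chain and is double-bonded to C1. C1 bears the ether oxygen O7, and O7 is joined to the methylene carbon C6. C6 stands on the alkyne carbon C5, whose triple bond runs to the terminal carbon C9. Here is the step as drawn: `CCC/[CH:4]=[CH:1]/[O:7][CH2:6][C:5]#[CH:9]>>CCC[C@H:4]([CH:9]=[C:5]=[CH2:6])[CH:1]=[O:7]`. The step drawn here, read from left to right, is a propargyl Claisen-type [3,3]-sigmatropic rearrangement to an allene.

Which bonds have to change? C4-C9 forms and O7-C6 breaks. C1-O7 rises to a double bond, C6-C5 rises to a double bond, C5-C9 drops to a double bond, and C4-C1 drops to a single bond.

What would you expect from these structures alone? The forecaster reasoned that a single cyclic transition state would do all the work, so the path should run in one stage. The forecaster expected a central transition state because the step from enol ether to aldehyde should be clearly exothermic. The forecaster reasoned that the ether bond would be weak and polarised, so O7-C6 should run ahead of C4-C9. The forecaster expected the barrier that an uncatalysed thermal shift of an aliphatic ether should demand.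

Now you can walk the path with the calculation. Energies are given in electronic energy at B3LYP-D3(BJ)/def2-SVP in the gas phase, unless something else is named, and a barrier is counted from the minimum at the reactant end of the path. By bond order is meant the Wiberg bond order in the IAO basis.

Keep your eye on C4-C9 and O7-C6, the two bonds named on the drawing: at 24% of the stretch of the path in which the bonds change the electronic energy at B3LYP-D3(BJ)/def2-SVP in the gas phase is 21.3 kcal/mol above the minimum at the reactant end of the path, with C4-C9 at 2.35 Å (bond order 0.15), O7-C6 at 1.55 Å (0.80).

Where does the transition state lie? The transition state comes at 42% of the stretch of the path in which the bonds change. As for its placing, the blind forecast that the transition state would be central does not hold: the two forming and breaking bonds have made 39% of their change in bond order at the transition state, on average: by that measure (under 40% early, over 60% late) it is early; where it lies on the way, in per cent of the stretch, is another measure.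

How high is the climb to that saddle point? The calculation gives a barrier in electronic energy above the minimum at the reactant end of the path at ωB97M-V/def2-TZVP//B3LYP-D3(BJ)/def2-SVP in the gas phase that comes to 30.0 kcal/mol. Beside it stands a barrier in electronic energy above the minimum at the reactant end of the path at B3LYP-D3(BJ)/def2-SVP in the gas phase that comes to 25.7 kcal/mol. The blind forecast of 29.0 kcal/mol for the barrier in electronic energy above the minimum at the reactant end of the path at B3LYP-D3(BJ)/def2-SVP in the gas phase lies 3.3 kcal/mol over the calculated value.

Do C4-C9 and O7-C6 change together or one after the other? The blind forecast that O7-C6 would change before C4-C9 along the path has the numbers leaning in its favour: they put O7-C6 ahead, though not by enough on every measure for a firm call. C4-C9 reaches half of its change at 52% of the stretch of the path in which the bonds change, and O7-C6 reaches half of its change at 46% of that stretch.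

How many stages does the path have? The blind forecast that the path would run in one stage holds: the path has a single stage.

Beyond the saddle point, look again at the same pair of bonds, C4-C9 and O7-C6: at 76% of the stretch of the path in which the bonds change the electronic energy at B3LYP-D3(BJ)/def2-SVP in the gas phase is 8.3 kcal/mol above the minimum at the reactant end of the path, with C4-C9 at 1.78 Å (bond order 0.79), O7-C6 at 2.14 Å (0.13).

At 76% of that stretch the path is not yet at its end: the energy there lies 31.1 kcal/mol above the minimum at the product end of the path. The step has a reaction energy of -22.8 kcal/mol in electronic energy between the minima at the two ends of the path at B3LYP-D3(BJ)/def2-SVP in the gas phase.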